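As drawn in `CC(C)[C@@]1(C)C[C@H:2]2[CH:7]=[CH:8][C@@H:4]1[N:3]=[N:5]2>>CC(C)[C@@]1(C)C[CH:2]=[CH:7][CH:8]=[CH:4]1.[N:5]#[N:3]`, the groups beside the reacting atoms are a methylene next to C2 and, next to C4, a ring carbon bearing a methyl and an isopropyl group. As drawn, from left to right, this step is a retro-Diels-Alder loss of dinitrogen from the bicyclic adduct of an azine and an alkene. The reactant is a bicycle with C2 and C4 as its bridgeheads, each bearing one hydrogen. Three bridges of two atoms join them: N3 and N5, doubly bonded to each other; C7 and C8, doubly bonded to each other; and the saturated pair made up of the methylene and the substituted carbon. N5 is bonded to C2, and N3 is bonded to C4. The nitrogens carry no substituent. On the product side stand two molecules. One is dinitrogen, made up of N3 and N5, with a triple bond in place of the double bond drawn between them. The other is a hydrocarbon, a six-membered ring with two conjugated carbon-carbon double bonds and with a methyl and an isopropyl group on one ring carbon. Two bonds break, C2-N5 and N3-C4. No new pair of atoms becomes bonded. C2-C7 rises to a double bond, C4-C8 rises to a double bond, and C8-C7 drops to a single bond. The geometries come from B3LYP-D3(BJ)/def2-SVP and stay the same at both levels; each reaction energy is taken between the separate, relaxed molecules of the two sides; electronic energies in the gas phase are used throughout. At B3LYP-D3(BJ)/def2-SVP this step's reaction energy is -34.8 kcal/mol; at ωB97M-V/def2-TZVP it is -37.9 kcal/mol, a shift of -3.1 kcal/mol. Among the 538 steps counted for this class, the shift has its median at -3.1 kcal/mol; -3.6 kcal/mol to -2.4 kcal/mol holds eight of ten; this step, one of those counted, lies inside that span. With a further step of this class in hand, the class's rule gives its reaction energy at ωB97M-V/def2-TZVP as the one at B3LYP-D3(BJ)/def2-SVP less 3.1 kcal/mol, usually to within 0.7 kcal/mol, that span's farthest reach from its median; that margin is on the change of level alone. On this step -34.8 kcal/mol less 3.1 kcal/mol gives -37.9 kcal/mol, which is the value computed at ωB97M-V/def2-TZVP to the tenth.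

How often such an estimate holds was counted on some computed cases of the class; for further cases it may hold less often.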